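How high is the barrier of this step, when I keep meeting several numbers for one saddle point?

Let us begin with the drawing: `Cl[C:5](=[CH2:4])[CH:3]=[O:6].C[C:8](c1ccccc1)=[CH2:2]>>C[C@:8]1(c2ccccc2)[CH2:4][C:5](Cl)=[CH:3][O:6][CH2:2]1`. In the first molecule, C5 carries the chlorine and is double-bonded to the methylene end C4. Its other neighbour, C3, is the aldehyde carbon, double-bonded to O6. In the second molecule, C8 carries a methyl group and a phenyl group, and C2 is the methylene end. C4-C8 forms and O6-C2 forms, and the product has a ring of six atoms. C4-C5 drops to a single bond, C3-O6 drops to a single bond, C8-C2 drops to a single bond, and C5-C3 rises to a double bond.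

The step drawn here, read from left to right, is a hetero-Diels-Alder reaction of a heterodiene with an alkene.

The forecaster reasoned that the chlorine would lower the lowest empty orbital of the heterodiene. It reasoned that the phenyl-bearing alkene would have a raised highest filled orbital. It expected a cost at C8, where a quaternary carbon would have to be built. The forecaster reasoned that turning pi bonds into sigma bonds should release energy. It expected a price for the lost conjugation of the phenyl group and for the quaternary carbon. It thought the new carbon-oxygen bond would pay less than a carbon-carbon bond.

Now we can put energies on the step. Here the level is ωB97M-V/def2-TZVP//B3LYP-D3(BJ)/def2-SVP in the gas phase, energies are told in electronic energy and a barrier is measured from the separated molecules, save where something else is named.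

The calculation finds a 25.7 kcal/mol barrier above the separated molecules, in electronic energy at ωB97M-V/def2-TZVP//B3LYP-D3(BJ)/def2-SVP in the gas phase. On the height of this climb, the blind forecast of 23.0 kcal/mol for the barrier in electronic energy above the separated molecules at ωB97M-V/def2-TZVP//B3LYP-D3(BJ)/def2-SVP in the gas phase was 2.7 kcal/mol too low.

Let us walk through the kinds of energy one at a time. The next rung is a 27.7 kcal/mol barrier above the separated molecules, in electronic energy with zero-point energy at ωB97M-V/def2-TZVP//B3LYP-D3(BJ)/def2-SVP in the gas phase. Then comes a 26.8 kcal/mol barrier above the separated molecules, in enthalpy at ωB97M-V/def2-TZVP//B3LYP-D3(BJ)/def2-SVP in the gas phase. The rung after that is a 41.8 kcal/mol barrier above the separated molecules, in free energy (harmonic, 1 atm) at ωB97M-V/def2-TZVP//B3LYP-D3(BJ)/def2-SVP in the gas phase. Reworking the low modes brings a 42.3 kcal/mol barrier above the separated molecules, in free energy (low modes after Grimme, 1 atm) at ωB97M-V/def2-TZVP//B3LYP-D3(BJ)/def2-SVP in the gas phase.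

The standard state of a free energy for dissolved molecules is the fixed reference concentration at which every species is taken to stand. That reference brings a 39.9 kcal/mol barrier above the separated molecules, in free energy (harmonic, 1 M) at ωB97M-V/def2-TZVP//B3LYP-D3(BJ)/def2-SVP in the gas phase. Its partner with the reworked low modes is a 40.4 kcal/mol barrier above the separated molecules, in free energy (low modes after Grimme, 1 M) at ωB97M-V/def2-TZVP//B3LYP-D3(BJ)/def2-SVP in the gas phase.

There is also the question of where the count begins. The two partners can form a complex, and that minimum at the reactant end of the path is a second zero. This zero brings a 31.8 kcal/mol barrier above the complex of the two partners, in electronic energy at ωB97M-V/def2-TZVP//B3LYP-D3(BJ)/def2-SVP in the gas phase. Its free-energy counterpart is a 36.3 kcal/mol barrier above the complex of the two partners, in free energy (harmonic, 1 atm) at ωB97M-V/def2-TZVP//B3LYP-D3(BJ)/def2-SVP in the gas phase.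

The distance between the two zeros deserves a number of its own. Counted from the complex of the two partners the barrier in electronic energy at B3LYP-D3(BJ)/def2-SVP in the gas phase is 8.6 kcal/mol higher than counted from the separated molecules. Keep basis-set superposition in mind: with a double-zeta basis, partners that sit close use each other's basis functions, so the complex and the saddle point both come out a few kcal/mol too low relative to the separated molecules.

Where does the step lead? The path ends with a reaction energy that comes to -22.8 kcal/mol between the minima at the two ends of the path, in electronic energy at ωB97M-V/def2-TZVP//B3LYP-D3(BJ)/def2-SVP in the gas phase. The two sides also show a reaction energy that comes to -28.9 kcal/mol between the separate, relaxed molecules of the two sides, in electronic energy at ωB97M-V/def2-TZVP//B3LYP-D3(BJ)/def2-SVP in the gas phase. The blind forecast of -22.0 kcal/mol for the reaction energy in electronic energy between the separate, relaxed molecules of the two sides at ωB97M-V/def2-TZVP//B3LYP-D3(BJ)/def2-SVP in the gas phase was 6.9 kcal/mol too high.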